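The forecaster saw the structures and the bonds that change, and it saw no energy, no length and no charge from the calculation. The reaction as drawn is `O=C[C:2]([CH:6]=[CH2:3])=[CH2:5].Clc1ccccc1[CH:8]=[O:7]>>O=C[C:2]1=[CH:6][CH2:3][O:7][C@@H:8](c2ccccc2Cl)[CH2:5]1`. The step drawn here, read from left to right, is a hetero-Diels-Alder reaction of a diene with a heterodienophile. Partner A is `[CH2:3]=[CH:6][C:2](=[CH2:5])C=O`, which bears C2, C3, C5 and C6, and partner B is `[O:7]=[CH:8]c1ccccc1Cl`, which bears O7 and C8.

What can be read off the drawing? Two bonds form, C5-C8 and C3-O7, and they close a six-membered ring that holds O7. C2-C6 rises to a double bond, while C5-C2, C6-C3 and C8-O7 each drop to a single bond. The formyl group stands on C2, and the chlorophenyl group stands on C8.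

What could be inferred from that alone? The forecaster reasoned that the formyl group would drain the diene of electron density. It thought the aldehyde carbonyl electron-poor as well, and it judged neither partner a good donor. The forecaster argued that a strong pi bond to oxygen would have to be sacrificed. The barrier was expected to carry these costs and the free-energy price of bringing two molecules together. The forecaster mistakenly reasoned that conjugation through C6 would make C3 the electrophilic terminus, which is in fact C5, the carbon beta to the formyl group. The lone pair of O7 should, on that mistaken premise, engage C3 preferentially, and the adjacent formyl group should weaken C5 as a partner for C8. C3-O7 was expected to be the more advanced bond, and C5-C8 was expected to stay the longer one. Both new bonds should still be long at the transition state, and the pi bond to oxygen should be only partly broken. The forecaster concluded that the transition state would be central.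

Each of these claims needs its own test. Does one saddle point connect the two sides? The optimised structure has a single imaginary frequency of 544i cm-1, and the path runs in one stage.

How far apart are the reacting atoms there? For the new carbon-carbon bond, the saddle point has C5-C8 at 2.13 Å at the transition state; the forecast of 2.25 Å for C5-C8 came out 0.12 Å too long, which counts as a hit. For the new carbon-oxygen bond, the same structure has C3-O7 at 1.94 Å; the forecast of 2.05 Å for C3-O7 came out 0.11 Å too long, which counts as a hit. As a yardstick, the finished ring has C5-C8 at 1.54 Å at the product end of the path and C3-O7 at 1.41 Å.

A distance alone leaves open how much bonding exists, so a second measure is needed. By bond order is meant the Wiberg bond order in the IAO basis, by charge the IAO charge, at B3LYP-D3(BJ)/def2-SVP. The new bonds carry a C5-C8 bond order of 0.43 at the transition state and a C3-O7 bond order of 0.42. Within the diene framework, the saddle point shows a C2-C6 bond order of 1.38, a C5-C2 bond order of 1.38 and a C6-C3 bond order of 1.42. The carbonyl keeps a C8-O7 bond order of 1.41.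

How far have the new bonds come? The two forming bonds have made 43% of their change in bond order on average, with a synchronicity of 0.99 at the transition state. C5-C8 and C3-O7 are about equally far along at the transition state. The motion at the saddle point can be checked too: C5-C8 makes up 53% of the stretching of the two forming bonds in the imaginary mode, and C3-O7 makes up 47% of the stretching of the two forming bonds in the imaginary mode. And the place of the saddle point on the path? The blind forecast that the transition state would be central holds: the transition state is central.

Does charge pass between the molecules? Partner A has given up 0.18 e of charge at the transition state, and partner B has taken up 0.18 e of charge at the transition state.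

That leaves the energies, and their terms must be fixed before any is quoted. Energies are given in free energy (harmonic, 1 atm) at ωB97M-V/def2-TZVP//B3LYP-D3(BJ)/def2-SVP in the gas phase and a barrier is counted from the separated molecules, unless something else is named. The path computed for this step runs through the exo saddle point. What is the balance of the whole step? The calculation arrives at a -12.0 kcal/mol reaction energy at ωB97M-V/def2-TZVP//B3LYP-D3(BJ)/def2-SVP in the gas phase, in free energy (harmonic, 1 atm), between the separate, relaxed molecules of the two sides.

What must be paid to reach the saddle point? Reshaping the diene takes 24.7 kcal/mol of electronic energy to distort partner A into its transition-state shape at B3LYP-D3(BJ)/def2-SVP in the gas phase. The aldehyde needs 11.6 kcal/mol of electronic energy to distort partner B into its transition-state shape at B3LYP-D3(BJ)/def2-SVP in the gas phase. Against these stands an electronic interaction energy of -17.6 kcal/mol between the two distorted partners at the transition state at B3LYP-D3(BJ)/def2-SVP in the gas phase. The 24.7 kcal/mol of electronic energy to distort partner A, the 11.6 kcal/mol of electronic energy to distort partner B and the electronic interaction energy of -17.6 kcal/mol between them add up to the barrier of 18.7 kcal/mol in electronic energy above the separated molecules at B3LYP-D3(BJ)/def2-SVP in the gas phase.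

How high is the climb in free energy? The computed answer is a 39.4 kcal/mol barrier at ωB97M-V/def2-TZVP//B3LYP-D3(BJ)/def2-SVP in the gas phase, in free energy (harmonic, 1 atm), above the separated molecules. The blind forecast of 32.0 kcal/mol for the barrier in free energy (harmonic, 1 atm) above the separated molecules at ωB97M-V/def2-TZVP//B3LYP-D3(BJ)/def2-SVP in the gas phase came out 7.4 kcal/mol too low.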